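Let us put `C=C([C:6](N)=[O:1])[CH:7](O)[OH:8]` on the board and read it before we ask anything of it. A terminal methylene is doubly bonded to a central carbon, and that carbon carries two arms. One arm is C6, a carbonyl carbon doubly bonded to O1 and bearing an amino group. The other arm is C7, which holds H7, a hydroxyl group that stays as it is, and a second hydroxyl group made of O8 and H8. The product we are heading for is `C=C([CH:6](N)[OH:1])[C:7](O)=[O:8]`, where the two arms have traded their roles.

What has to happen for that trade? Two hydrogens cross from one arm to the other. C7-H7 breaks and C6-H7 forms, which moves the hydrogen from carbon to carbon. O8-H8 breaks and O1-H8 forms, which moves the other hydrogen from oxygen to oxygen. Along with that, C7-O8 rises to a double bond and C6-O1 drops to a single bond. At the saddle point the reacting atoms form a ring of six atoms. The methylene, the amino group and the untouched hydroxyl group appear unchanged on both sides of the arrow.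

The saddle point and the minima on either side of it were optimised at B3LYP-D3(BJ)/def2-SVP, and every other level we look at is a single point on those structures. We need a convention before any energy goes on the board: unless something else is named, an energy here is an electronic energy at B3LYP-D3(BJ)/def2-SVP in the gas phase, and a barrier is counted from the minimum at the reactant end of the path.

Our questions are these. How high is the barrier for this double transfer at the geometry's own level? What do the other levels give on the same structures? How does the energy of `C=C(C(=O)O)C(N)O` stand against that of `C=C(C(N)=O)C(O)O`, given that the two have the same kinds of groups, only exchanged?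

We start with the barriers: keeping the structures of the saddle point and of the minima on both sides as B3LYP-D3(BJ)/def2-SVP gave them, the barrier in electronic energy above the minimum at the reactant end of the path in the gas phase is 56.8 kcal/mol at B3LYP-D3(BJ)/def2-SVP, 58.2 kcal/mol at B3LYP/def2-SVP, 64.8 kcal/mol at M06-2X/def2-TZVP and 63.5 kcal/mol at ωB97M-V/def2-TZVP.

Now the two ends of the path. The geometry's own level yields a reaction energy of -1.3 kcal/mol in electronic energy between the minima at the two ends of the path at B3LYP-D3(BJ)/def2-SVP in the gas phase. With the dispersion term left out we get a reaction energy of -1.3 kcal/mol in electronic energy between the minima at the two ends of the path at B3LYP/def2-SVP//B3LYP-D3(BJ)/def2-SVP in the gas phase. Next on the board is a reaction energy of -1.2 kcal/mol in electronic energy between the minima at the two ends of the path at M06-2X/def2-TZVP//B3LYP-D3(BJ)/def2-SVP in the gas phase. The remaining entry is a reaction energy of -1.6 kcal/mol in electronic energy between the minima at the two ends of the path at ωB97M-V/def2-TZVP//B3LYP-D3(BJ)/def2-SVP in the gas phase.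

Then the shifts of the barrier, in the same order of levels. In electronic energy in the gas phase, the change from B3LYP-D3(BJ)/def2-SVP to B3LYP/def2-SVP//B3LYP-D3(BJ)/def2-SVP raises the barrier, counted from the minimum at the reactant end of the path, by 1.4 kcal/mol. In electronic energy in the gas phase, the change from B3LYP-D3(BJ)/def2-SVP to M06-2X/def2-TZVP//B3LYP-D3(BJ)/def2-SVP raises the barrier, counted from the minimum at the reactant end of the path, by 7.9 kcal/mol. In electronic energy in the gas phase, the change from B3LYP-D3(BJ)/def2-SVP to ωB97M-V/def2-TZVP//B3LYP-D3(BJ)/def2-SVP raises the barrier, counted from the minimum at the reactant end of the path, by 6.7 kcal/mol.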